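In `C1CC12[CH:5]=[CH:6][CH:7]=[CH:9]2.C[C:3](c1ccccc1)=[S:1]>>C[C@@:3]1(c2ccccc2)[C@H:5]2C3(CC3)[C@H:9]([CH:7]=[CH:6]2)[S:1]1` we have to make C5-C3 and C9-S1. On the way, C3-S1 drops to a single bond, C5-C6 and C7-C9 each drop to a single bond, and C6-C7 rises to a double bond. As drawn, from left to right, this step is a hetero-Diels-Alder reaction of a diene with a thiocarbonyl compound. Partner A is `[CH:6]1=[CH:5]C2([CH:9]=[CH:7]1)CC2`, which bears C5, C6, C7 and C9, and partner B is `C[C:3](=[S:1])c1ccccc1`, which bears S1 and C3.

Let us look at what sits on the reacting atoms. C3 carries a methyl group and a phenyl ring. C5 and C9 are both bonded to the carbon that also belongs to the cyclopropane ring. Which partner gives electrons here, how far have the new bonds come at the transition state, and how high is the climb?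

We take the electrons to begin with, and we look at the frontier orbitals, where the gap from the HOMO of partner A to the LUMO of partner B at B3LYP-D3(BJ)/def2-SVP, 3.3 eV, is smaller than the gap from the HOMO of partner B to the LUMO of partner A at B3LYP-D3(BJ)/def2-SVP, 5.2 eV. A word on our terms: bond orders are Wiberg bond orders in the IAO basis and charges are IAO charges, at B3LYP-D3(BJ)/def2-SVP. Following the charge through the reaction, we see that partner A has given up 0.18 e of charge at the transition state, and partner B has taken up 0.18 e of charge at the transition state.

Now the saddle point itself. The reacting atoms form a ring of six atoms there, and the transition state is endo, with phenyl as the reference group. The optimised structure has C5-C3 at 2.31 Å and C9-S1 at 2.33 Å at the transition state, with a single imaginary frequency of 365i cm-1. At the other end of the path we find C5-C3 at 1.59 Å at the product end of the path and C9-S1 at 1.88 Å.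

How far has each new bond come? C5-C3 has covered 37% of the way to its product bond order at the transition state, and C9-S1 has covered 47% of the way to its product bond order. The two forming bonds have made 42% of their change in bond order on average.

What about the bonds of the two starting molecules? The calculation finds a C3-S1 bond order of 1.36. In the ring of partner A, the same structure has a C5-C6 bond order of 1.40, a C7-C9 bond order of 1.36 and a C6-C7 bond order of 1.44.

Where between reactant and product does this saddle point lie? This is a central transition state. And how many stages are there on the way? The path has a single stage.

That leaves the energies, and we fix our convention: the level is ωB97M-V/def2-TZVP//B3LYP-D3(BJ)/def2-SVP in the gas phase, the energies are given in electronic energy and a barrier is counted from the separated molecules, unless something else is named. For the climb, the calculation gives a 10.4 kcal/mol barrier at ωB97M-V/def2-TZVP//B3LYP-D3(BJ)/def2-SVP in the gas phase, in electronic energy, above the separated molecules. Where does the step end? The computed end point is a reaction energy of -22.7 kcal/mol at ωB97M-V/def2-TZVP//B3LYP-D3(BJ)/def2-SVP in the gas phase, in electronic energy, between the separate, relaxed molecules of the two sides.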